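`[CH:3]#[CH:8].c1coc(O[BH:2]Oc2ccco2)c1`

What sits on the reacting atoms? Acetylene, `[CH:3]#[CH:8]`, carries one hydrogen on C3 and one on C8 and nothing beyond them, and the two carbons are alike as drawn: the labels alone tell them apart. Boron B2 in `c1coc(O[BH:2]Oc2ccco2)c1` carries H2 and two oxygen atoms. Each oxygen joins B2 to a furan ring, at the ring carbon next to the ring oxygen. The two such groups on B2 are alike as drawn as well.

What happens between these two molecules? The step as drawn is `[CH:3]#[CH:8].c1coc(O[BH:2]Oc2ccco2)c1>>c1coc(O[B:2](Oc2ccco2)[CH:3]=[CH2:8])c1`.

As drawn, from left to right, this step is a hydroboration of an alkyne by a free monomeric borane, boron and hydrogen adding to one side over four centres.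

Which bonds change, and between which atoms? Two bonds form. C3-B2 forms and joins boron to one alkyne carbon, and C8-H2 forms and joins the other alkyne carbon to the hydrogen that boron carried. One bond breaks: B2-H2 is lost. In the same step the triple bond C3-C8 drops to a double bond.

What is new in the product, `c1coc(O[B:2](Oc2ccco2)[CH:3]=[CH2:8])c1`? C3 now bears B2 beside its own hydrogen, C8 bears the former H2 beside its own hydrogen, and B2 bears an ethenyl group, made of C3 and C8, where H2 stood.

Gas phase, electronic energies, barriers from the separated molecules; the geometries come from B3LYP-D3(BJ)/def2-SVP.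

This step's barrier is 21.9 kcal/mol at B3LYP-D3(BJ)/def2-SVP and 27.6 kcal/mol at B3LYP-D3(BJ)/def2-TZVP: it moves by +5.7 kcal/mol.

Its class, 67 steps computed alike, has a median of +4.1 kcal/mol for that change, with eight of ten from +3.5 kcal/mol to +5.6 kcal/mol: this step lies over the upper end of that span.

The barrier at B3LYP-D3(BJ)/def2-TZVP of a next step computed alike is estimated by its barrier at B3LYP-D3(BJ)/def2-SVP with the class's median added, give or take 1.5 kcal/mol: the sum lay that near in eight of ten or more of the steps counted.

If nothing is added, this step's barrier at B3LYP-D3(BJ)/def2-SVP is 5.7 kcal/mol off the one at B3LYP-D3(BJ)/def2-TZVP; the class's median added gives a sum of 26.0 kcal/mol, 1.6 kcal/mol away: outside the allowance.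

This step belongs to the 67 steps counted.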